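`CC[C:2]#[N+:5][O-:6].CC[C:1]#[C:7]C`

Five atoms make up the ring in which the bonds change, C2, N5 and O6 of one reactant and C1 and C7 of the other, in the reaction `CC[C:2]#[N+:5][O-:6].CC[C:1]#[C:7]C>>CC[c:2]1[n:5][o:6][c:1](CC)[c:7]1C`. The step drawn here, read from left to right, is a 1,3-dipolar cycloaddition of a nitrile oxide to an alkyne. One reactant, `CC[C:2]#[N+:5][O-:6]`, is a chain of three heavy atoms: C2 carries an ethyl group and is drawn with a triple bond to N5, N5 bears a formal positive charge, and O6, bonded to N5, bears a formal negative charge. The other reactant, `CC[C:1]#[C:7]C`, is an alkyne: C1 and C7 are joined by the triple bond, with an ethyl group on C1 and a methyl group on C7. Two bonds form, C2-C7 and O6-C1, and they join the two ends of the chain to the two alkyne carbons. The drawing pairs these ends in one way: O6 goes to C1, the carbon with the ethyl group, and C2 goes to C7, the carbon with the methyl group. In the product, `CC[c:2]1[n:5][o:6][c:1](CC)[c:7]1C`, the five atoms stand in one ring, in the sequence C2, N5, O6, C1, C7, and C7 is bonded back to C2. Each carbon keeps its substituent, while N5 and O6 carry none, and the drawing of the product shows no formal charge. C2-N5, N5-O6 and C7-C1 stand in the ring of the product too, and no bond is drawn as broken.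

Height and position of the transition state remain open, and these are questions for the calculation. The level is B3LYP-D3(BJ)/def2-SVP in the gas phase, the energies are given in electronic energy and a barrier is counted from the complex of the two partners, unless something else is named. By bond order is meant the Wiberg bond order in the IAO basis, by charge the IAO charge. How high is the transition state above the complex of the two partners? The climb comes out as an 18.5 kcal/mol barrier at B3LYP-D3(BJ)/def2-SVP in the gas phase, in electronic energy, above the complex of the two partners, alongside a 21.2 kcal/mol barrier at ωB97M-V/def2-TZVP//B3LYP-D3(BJ)/def2-SVP in the gas phase, in electronic energy, above the complex of the two partners. Where on the path does the transition state lie? The transition state lies at 24% of the stretch of the path in which the bonds change. How far along are the two forming bonds at the transition state? Early or late is judged here by the bond orders: on average the two forming bonds have come 19% of their way at the transition state (early under 40%, late over 60%), which makes it early; the place on the way, in per cent of the stretch, is a second measure. Along the path the bonds change in one stage.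

The atom pairs to look at are C2 with C7 and O6 with C1, and the point at 25% of the stretch of the path in which the bonds change has an electronic energy at B3LYP-D3(BJ)/def2-SVP in the gas phase of 18.4 kcal/mol above the complex of the two partners, with 2.23 Å for C2-C7 (bond order 0.27), 2.34 Å for O6-C1 (0.20). The same two pairs, C2 with C7 and O6 with C1, come next: the point at 75% of that stretch has an energy of -25.2 kcal/mol, with 1.61 Å for C2-C7 (bond order 0.99), 1.82 Å for O6-C1 (0.77). From the point at 75% of that stretch the energy has 47.0 kcal/mol yet to fall to the minimum at the product end of the path. The step has a reaction energy of -72.2 kcal/mol at B3LYP-D3(BJ)/def2-SVP in the gas phase, in electronic energy, between the minima at the two ends of the path.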